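What has to be known first is what stands on the reacting atoms of `Fc1c(F)c(F)c([C@@H:4]([CH2:3][CH:7]=[CH2:1])[CH:5]=[CH2:9])c(F)c1F>>Fc1c(F)c(F)c(/[CH:4]=[CH:5]/[CH2:9][CH2:1][CH:7]=[CH2:3])c(F)c1F`. C4 carries the pentafluorophenyl ring and one hydrogen, and it is bonded to C3 and C5. C3 is a methylene group joined to C7, and C7 is double-bonded to the methylene end C1. C5 is double-bonded to the methylene end C9.

What must change? C1-C9 forms and C3-C4 breaks. C4-C5 rises to a double bond, and so does C7-C3. C1-C7 drops to a single bond, and so does C5-C9. The step drawn here, read from left to right, is a Cope rearrangement. At the transition state the reacting atoms form a ring of six atoms, a chair.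

What can be said from the drawing alone? The product should gain from the new C4-C5 double bond, which would stand directly on the ring and conjugate with it. The forecaster reasoned that this conjugation should make the step run downhill. It thought the fluorinated ring would conjugate less well than a plain phenyl ring. The forecaster reasoned that the ring on C4 should stabilize the radical-like character developing at that carbon, which would lower the barrier.

Before any number can answer this, its terms need fixing. The setting, unless another is named: electronic energy, ωB97M-V/def2-TZVP//B3LYP-D3(BJ)/def2-SVP, the gas phase, with a barrier measured from the reactant at its lowest located minimum.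

How high is the saddle point? The calculation places it at a barrier of 36.7 kcal/mol at ωB97M-V/def2-TZVP//B3LYP-D3(BJ)/def2-SVP in the gas phase, in electronic energy, above the reactant at its lowest located minimum. The blind forecast of 29.0 kcal/mol for the barrier in electronic energy above the reactant at its lowest located minimum at ωB97M-V/def2-TZVP//B3LYP-D3(BJ)/def2-SVP in the gas phase proved 7.7 kcal/mol too low.

Can that figure stand for every kind of energy? Adding zero-point energy gives a barrier of 36.0 kcal/mol at ωB97M-V/def2-TZVP//B3LYP-D3(BJ)/def2-SVP in the gas phase, in electronic energy with zero-point energy, above the reactant at its lowest located minimum. Enthalpy brings a barrier of 35.3 kcal/mol at ωB97M-V/def2-TZVP//B3LYP-D3(BJ)/def2-SVP in the gas phase, in enthalpy, above the reactant at its lowest located minimum. The harmonic treatment of free energy yields a barrier of 37.8 kcal/mol at ωB97M-V/def2-TZVP//B3LYP-D3(BJ)/def2-SVP in the gas phase, in free energy (harmonic, 1 atm), above the reactant at its lowest located minimum. Treating the low modes after Grimme leaves a barrier of 37.0 kcal/mol at ωB97M-V/def2-TZVP//B3LYP-D3(BJ)/def2-SVP in the gas phase, in free energy (low modes after Grimme, 1 atm), above the reactant at its lowest located minimum.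

Which reference state applies to those free energies? A free energy for dissolved species refers to a standard state, the fixed concentration at which each species is counted. Taken at that standard state, the harmonic treatment comes to a barrier of 37.8 kcal/mol at ωB97M-V/def2-TZVP//B3LYP-D3(BJ)/def2-SVP in the gas phase, in free energy (harmonic, 1 M), above the reactant at its lowest located minimum. The treatment after Grimme reaches a barrier of 37.0 kcal/mol at ωB97M-V/def2-TZVP//B3LYP-D3(BJ)/def2-SVP in the gas phase, in free energy (low modes after Grimme, 1 M), above the reactant at its lowest located minimum.

From where else could the climb be counted? The minimum at the reactant end of the path is a starting point of its own, and from it the calculation finds a barrier of 35.5 kcal/mol at ωB97M-V/def2-TZVP//B3LYP-D3(BJ)/def2-SVP in the gas phase, in electronic energy, above the minimum at the reactant end of the path.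

Where does the step lead? The step yields a -1.7 kcal/mol reaction energy at ωB97M-V/def2-TZVP//B3LYP-D3(BJ)/def2-SVP in the gas phase, in electronic energy, between the reactant and the product, each at its lowest located minimum. The blind forecast of -6.0 kcal/mol for the reaction energy in electronic energy between the reactant and the product, each at its lowest located minimum at ωB97M-V/def2-TZVP//B3LYP-D3(BJ)/def2-SVP in the gas phase proved 4.3 kcal/mol too low. The path closes with a -2.8 kcal/mol reaction energy at ωB97M-V/def2-TZVP//B3LYP-D3(BJ)/def2-SVP in the gas phase, in electronic energy, between the minima at the two ends of the path. The same path also shows a -4.8 kcal/mol reaction energy at B3LYP-D3(BJ)/def2-SVP in the gas phase, in electronic energy, between the minima at the two ends of the path.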